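Before anything else, look at what sits on the reacting atoms. The furan is `CO[c:1]1o[cH:3][cH:5][cH:9]1`: the methoxy group sits on C1, next to the ring oxygen, and C3, on the other side of that oxygen, carries a hydrogen. C9 and C5 complete the ring. The imine is `C/[N:7]=[CH:2]/c1ccncc1`: C2 carries a hydrogen and the pyridine ring, joined through the ring carbon opposite the ring nitrogen, and N7 carries the methyl group. The furan offers C1 and C3 as its two ends, and the imine offers C2 and N7.

That leaves two ways to pair them. The ortho pairing joins C1 to C2 and C3 to N7, as in `CO[c:1]1o[cH:3][cH:5][cH:9]1.C/[N:7]=[CH:2]/c1ccncc1>>CO[C@:1]12O[C@H:3]([CH:5]=[CH:9]1)[N:7](C)[C@@H:2]2c1ccncc1`. The meta pairing joins C3 to C2 and C1 to N7, and its endo product is `CO[C@@:1]12[CH:9]=[CH:5][C@@H:3](O1)[C@H:2](c1ccncc1)[N:7]2C`. Each pairing comes as an endo and an exo path, which makes four paths, each with a ring of six reacting atoms at its transition state. Two bonds form on every path. Meanwhile C2-N7, C1-C9 and C3-C5 drop to a single bond, and C5-C9 rises to a double bond.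

The forecaster reasoned that the methoxy group on C1 would push electron density through the ring and place the largest coefficient of the furan's filled orbital on C3. It reasoned that the imine's empty orbital would be concentrated on C2 and not on N7. The best overlap would then join C3 to C2 and leave C1 to close onto N7. Both ortho transition states should then lie above the meta ones. The forecaster thought that the flat pyridine ring in the endo approach would lie over the furan ring and gain weak contacts that the exo approach would lose. The forecaster expected that endo would sit somewhat below exo within each pairing. The forecaster judged that the pairing of atoms would outweigh the approach.

Unless the sentence names something else, read every energy as electronic energy at ωB97M-V/def2-TZVP on geometries from B3LYP-D3(BJ)/def2-SVP in the gas phase and every barrier as measured from the separated molecules. On the order of the four paths: the blind forecast that the barriers would rise in the order the endo meta path, the exo meta path, the endo ortho path and the exo ortho path does not hold: in rising order of the barrier in electronic energy above the separated molecules at ωB97M-V/def2-TZVP//B3LYP-D3(BJ)/def2-SVP in the gas phase: the exo meta path, 20.4 kcal/mol; the endo meta path, 24.4 kcal/mol; the exo ortho path, 25.7 kcal/mol; the endo ortho path, 28.0 kcal/mol.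

Now to the transition states themselves. The bond orders are of Wiberg's kind, in the IAO basis and the charges are IAO charges, at B3LYP-D3(BJ)/def2-SVP. As for where each saddle point sits, the transition state is central in all four paths. Take the meta pairing: C3-C2 has made 48% of its change in bond order at the transition state of the exo meta path, and C1-N7 has made 50% of its change in bond order. The same two bonds with the other approach give this: C3-C2 has made 58% of its change in bond order at the transition state of the endo meta path, and C1-N7 has made 41% of its change in bond order. The ortho pairing makes its bonds between other atoms: C1-C2 has made 37% of its change in bond order at the transition state of the endo ortho path, and C3-N7 has made 58% of its change in bond order. Put side by side, C3-N7 is further along than C1-C2 at the transition state of the endo ortho path. The remaining path comes next: C1-C2 has made 31% of its change in bond order at the transition state of the exo ortho path, and C3-N7 has made 66% of its change in bond order. Here too, at the transition state of the exo ortho path, C3-N7 is further along than C1-C2.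

Now the two meta paths against each other: the exo meta path is favoured over the endo meta path, of the paths computed. As for the size of the gap, the barrier in electronic energy above the separated molecules at ωB97M-V/def2-TZVP//B3LYP-D3(BJ)/def2-SVP in the gas phase of the endo meta path lies 4.0 kcal/mol above that of the exo meta path. Across the two exo paths, the barrier in electronic energy above the separated molecules at ωB97M-V/def2-TZVP//B3LYP-D3(BJ)/def2-SVP in the gas phase of the exo ortho path lies 5.3 kcal/mol above that of the exo meta path. The whole series spans a range of 7.6 kcal/mol between the lowest and the highest value of the barrier in electronic energy above the separated molecules at ωB97M-V/def2-TZVP//B3LYP-D3(BJ)/def2-SVP in the gas phase in the series.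

What sets the transition states apart? On the imine nitrogen, in rising order of the charge on N7 at the transition state: the endo meta path, -0.37 e; the exo meta path, -0.31 e; the endo ortho path, -0.28 e; the exo ortho path, -0.25 e. The imine carbon is next. The calculation finds a charge of -0.03 e on C2 at the transition state of the exo meta path and a charge of -0.01 e on C2 at the transition state of the endo meta path. The ortho paths come to a charge of -0.08 e on C2 at the transition state of the endo ortho path and a charge of -0.10 e on C2 at the transition state of the exo ortho path. Does the charge on C2 go along with the barrier here?

Among the four paths, in every pair that differs in both, the lower barrier in electronic energy above the separated molecules at ωB97M-V/def2-TZVP//B3LYP-D3(BJ)/def2-SVP in the gas phase goes with the less negative charge on C2 at the transition state; in two further pairs the barrier differs though that charge does not.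

Next come the reaction energies. In rising order of the reaction energy in electronic energy between the separate, relaxed molecules of the two sides at ωB97M-V/def2-TZVP//B3LYP-D3(BJ)/def2-SVP in the gas phase: the exo meta path, -9.4 kcal/mol; the endo meta path, -6.7 kcal/mol, and the endo ortho path, -6.7 kcal/mol, about the same; the exo ortho path, -5.1 kcal/mol. Does the reaction energy go along with the barrier here?

Among the four paths, in four of the five pairs that differ in both, the lower barrier in electronic energy above the separated molecules at ωB97M-V/def2-TZVP//B3LYP-D3(BJ)/def2-SVP in the gas phase goes with the lower reaction energy between the separate, relaxed molecules of the two sides, in the other one with the higher; in one further pair the barrier differs though the reaction energy does not.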